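Start with the groups at the reacting atoms in `Fc1ccc([C:6]#[N+:5][CH2-:9])cc1.CC(=O)[C:7]#[CH:8]>>CC(=O)[C:7]1=[CH:8][C:6](c2ccc(F)cc2)=[N:5][CH2:9]1`. C6 carries a para-fluorophenyl ring and C9 two hydrogens; on the other partner, C7 carries an acetyl group and C8 one hydrogen. As drawn, from left to right, this step is a 1,3-dipolar cycloaddition of a nitrile ylide to an alkyne.

What are the two molecules on the left? The first, `[CH2-:9][N+:5]#[C:6]c1ccc(F)cc1`, is the nitrile ylide, and you can read it as a chain of three atoms: C6, N5 and C9. A triple bond links C6 to N5, N5 has a formal positive charge, and C9, a methylene end, has a formal negative charge. The second, `[CH:8]#[C:7]C(C)=O`, is the alkyne. Its triple bond runs between C7 and C8, C8 is the terminal carbon, and the carbonyl carbon of the acetyl group is bonded directly to C7.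

And on the right? You find one neutral molecule, `CC(=O)[C:7]1=[CH:8][C:6](c2ccc(F)cc2)=[N:5][CH2:9]1`, with a five-membered ring made of C7, C8, C6, N5 and C9.

Which bonds are new? Two bonds form. C6-C8 joins the aryl-bearing carbon of the ylide to the hydrogen-bearing carbon of the alkyne, and C9-C7 joins the methylene end to the acetyl-bearing carbon.

Which bonds are gone? As drawn, no bond breaks outright. What you lose are the two triple bonds and the two formal charges: C7-C8 is drawn double in the product, and the carbon-nitrogen bond between C6 and N5 is drawn double too. The new bond C6-C8 stands between these two double bonds in the ring.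

The energies are electronic, in the gas phase; the two levels differ in how the energy is computed, not in the structures: the geometries are those of B3LYP-D3(BJ)/def2-SVP; a reaction energy is the difference between the separate, relaxed molecules of the two sides. At B3LYP-D3(BJ)/def2-SVP this step's reaction energy is -98.6 kcal/mol; at B3LYP-D3(BJ)/def2-TZVP it is -92.5 kcal/mol; that is a shift of +6.1 kcal/mol. Among the 296 steps counted for this class, shifts run from +5.1 kcal/mol to +6.4 kcal/mol in eight cases of ten, with a median of +5.6 kcal/mol; this step, one of those counted, lies inside that span. For a further step in this class, add 5.6 kcal/mol to the value at B3LYP-D3(BJ)/def2-SVP, and the result estimates that step's reaction energy at B3LYP-D3(BJ)/def2-TZVP, give or take 0.8 kcal/mol, as far as that span reaches from the median; that margin is on the change of level alone. On this step: -98.6 kcal/mol plus 5.6 kcal/mol gives -93.0 kcal/mol, against -92.5 kcal/mol at B3LYP-D3(BJ)/def2-TZVP; the two values lie 0.5 kcal/mol apart, inside the margin.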